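`CC[C:8]#[C:4][CH2:1][O:2][S:9]CC`

The ring in which the bonds change has five atoms at the transition state, C8, C4, C1, O2 and S9, and the reaction as drawn is `CC[C:8]#[C:4][CH2:1][O:2][S:9]CC>>CC[C:8](=[C:4]=[CH2:1])[S@@:9](CC)=[O:2]`. The reactant is an open chain with one alkyne, whose two carbons are C8 and C4. C8 bears an ethyl group. C4 is joined to the methylene carbon C1, C1 to O2, and O2 to S9, a sulfur with two single bonds that carries the second ethyl group. In the reaction, sulfur moves onto C8, the alkyne carbon that bears the ethyl group: the new bond C8-S9 forms, and C1-O2 breaks. The C8-C4 triple bond becomes a double bond, C4-C1 rises to a double bond, and O2-S9 rises to a double bond. The product is an allene with C4 at its centre and C1 as its methylene end; C8 now bears sulfur, and O2 is now a terminal oxygen on S9. This reaction's class has a card (a summary in numbers, counted over reactions of one class), which rests on 35 reactions of our own computing; each is, as drawn, a [2,3]-sigmatropic rearrangement of a propargylic sulfenate to an allenyl sulfoxide; they all start from a propargylic methanesulfenate with a group on the alkyne's end carbon or the carbon that bears oxygen, or a propargylic sulfenate with a group on the alkyne's end carbon and a CH2 group on sulfur. Electronic energies throughout, at ωB97M-V/def2-TZVP//B3LYP-D3(BJ)/def2-SVP in the gas phase; barriers are measured from the minimum at the reactant end of the path. Eight of ten barriers of the card lie between 15.6 kcal/mol and 23.9 kcal/mol; the median is 22.0 kcal/mol. On its own members, one left out at a time, the card's estimate errs by 1.9 kcal/mol on the mean and stays within two kcal/mol for 74% of them. For this reaction the estimate, the median of the other members, is 22.0 kcal/mol. This reaction's own calculation finds a barrier of 23.9 kcal/mol. Against the card's middle eight tenths this barrier lies at the span's upper edge, within 0.1 kcal/mol of that end. Estimate and calculation lie 1.9 kcal/mol apart, the estimate too low; on the mean the card errs by 1.9 kcal/mol, so this miss is about as large. At the saddle point, for C8-S9 eight of ten of the card's reactions have 2.08 Å to 2.57 Å, the card estimates 2.31 Å, and the calculation gives 2.31 Å; for C1-O2 eight of ten of the card's reactions have 1.77 Å to 1.97 Å, the card estimates 1.92 Å, and the calculation gives 1.97 Å.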